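The forecaster in this case could see the drawn structures and the bonds that change, along with the level and the medium; it could see no number from the calculation. The reaction as drawn is `ClC=[C:9]=[O:3].CC(C)[CH:2]=[C:6]=O>>CC(C)[C@@H:2]1/[C:9](=C\Cl)[O:3][C:6]1=O`. The step drawn here, read from left to right, is a [2+2] cycloaddition of two ketenes to a 4-alkylidene beta-lactone (the diketene type). Partner A is `[O:3]=[C:9]=CCl`, which bears O3 and C9, and partner B is `CC(C)[CH:2]=[C:6]=O`, which bears C2 and C6.

In partner A, C9 is the central carbon, doubly bonded to O3 on one side and to the chlorine-bearing carbon on the other. In partner B, C2 bears the isopropyl group and is doubly bonded to C6, which carries the second oxygen. Each partner contributes two of the reacting atoms, and every atom of both molecules reappears in the product. Two bonds form, C2-C9 and C6-O3. C2-C6 drops to a single bond, and C9-O3 drops to a single bond. The product is drawn with a four-membered ring. C6 keeps its oxygen as a carbonyl group, while C9 keeps a double bond to the chlorine-bearing carbon, which stands outside the ring. C2 is drawn as a stereocentre with a defined configuration.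

From the structures one would expect C9 to be strongly electrophilic and C2 to be the nucleophilic end of partner B. The forecaster reasoned that C2 would approach C9 as the dominant event and that O3 would then capture C6. The forecaster pictured a zwitterion-like arrangement and not a symmetric closure. The forecaster expected the chlorine to lower the barrier by making C9 more electrophilic. The isopropyl group should modestly raise the nucleophilicity of C2, and the forecaster judged that its presence at the forming bond would roughly cancel that gain. The forecaster pictured the C2-C9 bond as well on its way and the C6-O3 bond as still long and only weakly engaged. The forecaster guessed a definite distance for each of these bonds and a definite barrier above the separated molecules. The forecaster concluded that the transition state would be central overall, since one bond would be well along and the other would have barely started.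

The calculation's geometry is the place to begin, one forming bond at a time. For the new carbon-carbon bond, the optimised structures have a C2-C9 distance of 1.51 Å at the product end of the path and a C2-C9 distance of 1.82 Å at the transition state. The forecast of 2.05 Å for C2-C9 is 0.23 Å longer than the calculated value. For the new carbon-oxygen bond, the corresponding pair is a C6-O3 distance of 1.40 Å at the product end of the path and a C6-O3 distance of 2.42 Å at the transition state. The forecast of 2.50 Å for C6-O3 is 0.08 Å longer than the calculated value and counts as a hit.

The electronic side of these changes needs a definition. The bond orders are of Wiberg's kind, in the IAO basis and the charges are IAO charges, at B3LYP-D3(BJ)/def2-SVP. The forming bonds carry a bond order of 0.56 for C2-C9 at the transition state and a bond order of 0.11 for C6-O3. For the bonds drawn as double, the values are a bond order of 1.29 for C2-C6 and a bond order of 1.56 for C9-O3. The two forming bonds have made 34% of their change in bond order on average. The blind forecast that the transition state would be central does not hold: the transition state is early. C2-C9 is further along than C6-O3 at the transition state, and along the path C2-C9 changes before C6-O3. The saddle point carries a single imaginary frequency of 331i cm-1. C2-C9 makes up 59% of the stretching of the two forming bonds in the imaginary mode, and C6-O3 makes up 41% of the stretching of the two forming bonds in the imaginary mode. The path runs in one stage.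

Charge is the next question, first between the partners and then atom by atom. In the calculation, partner B has given up 0.45 e of charge at the transition state, and partner A has taken up 0.45 e of charge at the transition state. Partner B has -0.37 e on C2 at the reactant end of the path and -0.25 e on C2 at the transition state. Its second reacting atom has 0.41 e on C6 at the reactant end of the path and 0.55 e on C6 at the transition state. In partner A the values are 0.43 e on C9 at the reactant end of the path and 0.30 e on C9 at the transition state. The oxygen has -0.25 e on O3 at the reactant end of the path and -0.50 e on O3 at the transition state.

The orbitals offer a further view of the same pair of molecules. The computed frontier levels include the HOMO of partner B at -6.2 eV at B3LYP-D3(BJ)/def2-SVP and the LUMO of partner A at -2.2 eV at B3LYP-D3(BJ)/def2-SVP. The gap from the HOMO of partner A to the LUMO of partner B at B3LYP-D3(BJ)/def2-SVP, 5.6 eV, is larger than the gap from the HOMO of partner B to the LUMO of partner A at B3LYP-D3(BJ)/def2-SVP, 4.1 eV.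

What remains is the energy of the step. Barriers are counted from the separated molecules; unless something else is named they are given in electronic energy with zero-point energy, in the gas phase, at PBE0-D3(BJ)/def2-TZVP//B3LYP-D3(BJ)/def2-SVP. The step as a whole comes with a reaction energy in electronic energy with zero-point energy between the separate, relaxed molecules of the two sides at PBE0-D3(BJ)/def2-TZVP//B3LYP-D3(BJ)/def2-SVP in the gas phase that comes to -36.0 kcal/mol. For the climb itself, with the saddle point and the minima on both sides kept as optimised at B3LYP-D3(BJ)/def2-SVP, the barrier in electronic energy with zero-point energy above the separated molecules in the gas phase comes to 12.7 kcal/mol at B3LYP-D3(BJ)/def2-SVP, 19.1 kcal/mol at B3LYP/6-31G(d), 12.3 kcal/mol at B3LYP-D3(BJ)/6-31G(d), 14.1 kcal/mol at ωB97X-D/def2-SVP and 11.9 kcal/mol at PBE0-D3(BJ)/def2-TZVP. The blind forecast of 22.0 kcal/mol for the barrier in electronic energy with zero-point energy above the separated molecules at PBE0-D3(BJ)/def2-TZVP//B3LYP-D3(BJ)/def2-SVP in the gas phase lies 10.1 kcal/mol over the calculated value.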